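`C/C=[CH:3]/[C:6](=[O:2])[NH:5][c:4]1cccnc1C(=O)Nc1nccs1`

Start at the thiazole ring, the far end of this drawing from the methyl group. The ring carbon between its sulfur and its nitrogen carries an amide nitrogen, and the carbonyl of that amide sits on a pyridine ring, on the carbon beside the ring nitrogen. The next ring carbon along is C4, and from C4 we step out to N5, the nitrogen of a second amide. N5 holds H5 and the carbonyl carbon C6. C6 bears O2 and C3, and C3 opens a carbon-carbon double bond that ends in the methyl group. Start and end are drawn alike, with every bond kept, and the whole story is one of shape. The coordinates and energies were obtained with a neural network potential, OrbMol v2. Which group keeps O2 company at each end of the motion? Does N5 stay level on the way over, and what happens to C6-N5 itself? What does the crossing cost, and where does it leave the molecule? The step is a rotation about the carbon-nitrogen bond in an N-aryl amide. The side of O2 is held by C4 in the first minimum and by H5 in the second minimum. The torsion O2-C6-N5-H5 goes from about 180° through 71° in the transition structure to about 20°. The dihedral angle O2-C6-N5-C4 runs from about 0° through -73° at the saddle point to about -165°. At the saddle point both groups on N5 lean toward O2, one on each face of the carbonyl plane. C6-N5 is 1.38 Å in the first minimum, 1.44 Å at the saddle and 1.39 Å in the second minimum. The angle sum at N5 goes from 360° in the first minimum to about 350° at the saddle point and to 360° in the second minimum. C6-O2 moves from 1.22 Å through 1.20 Å at the saddle point to 1.21 Å. OrbMol v2 was fitted to ωB97M-V in def2-TZVPD. In the first minimum C6-C3 is 1.49 Å, at the transition state 1.48 Å, in the second minimum 1.49 Å. The scale is gas-phase electronic energy, from the first minimum, save where noted. The crossing costs a barrier of 16.2 kcal/mol in electronic energy. The path was followed from a single initial conformer. The second minimum sits 7.4 kcal/mol above the first in electronic energy. From there the molecule faces a return barrier of 8.8 kcal/mol in electronic energy. In free energy at 298 K the end lies at 7.3 kcal/mol against the start. The same climb carries a free energy barrier of 15.7 kcal/mol at 298 K and one atmosphere (Grimme's treatment of low modes). Only one of the two ways over the top was calculated.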